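Look at the reactant with me: `[H]/N=[CH:1]/[O:9]N/[N:2]=[N:8]\C`. You see an imine carbon, C1, that carries one hydrogen and is bonded to the oxygen O9. Go on from O9 and you meet a nitrogen with a hydrogen on it, then N2, and N2 is doubly bonded to N8, which bears the methyl group. Now put the product beside it: `[H]/N=[CH:1]/[N+:2](N[O-:9])=[N:8]/C`. Where has C1 gone? It sits on N2, which now carries a formal positive charge, while O9 is drawn with a formal negative charge and hangs only on the nitrogen between them. So the drawings ask for two events. C1-N2 forms, and C1-O9 breaks. Which atoms take part? C1, O9, the nitrogen between O9 and N2, and N2 itself: the reacting atoms form a ring of four atoms at the transition state. The imine carbon slides from one end of that short chain to the other.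

How high is the barrier of such a shift? You have no computer at hand, so you borrow from related reactions. What makes them related?

What makes these reactions one class: C1-N2 forms, C1-O9 breaks, and N2-N8 changes its bond order; one reactant molecule; the RGD1 data set, computed anew at B3LYP-D3(BJ)/def2-SVP. Nothing else is shared by rule. The numbers of the class are counted over the 32 reactions of this class from the RGD1 data set that we have computed anew, each with a path of our own that joins its two ends.

Before you lean on such a card, ask how close it comes for its own members. The test of the card yields a mean absolute error of 7.2 kcal/mol for the card's own estimate of the barrier in electronic energy (the median of the other members), each member left out in turn. How often does it land close by? In the same count, for 28% of the members the left-out estimate lies within two kcal/mol of the calculated barrier.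

Now you need energies, and a convention for them: energies are given in electronic energy at ωB97M-V/def2-TZVP//B3LYP-D3(BJ)/def2-SVP in the gas phase, unless something else is named, and a barrier is counted from the minimum at the reactant end of the path. The anchor of the card is a median barrier of the class of 52.5 kcal/mol in electronic energy above the minimum at the reactant end of the path. That number is a median; it is not this reaction's barrier. Which way do the reaction energies lie? The card gives a median reaction energy of the class of 21.4 kcal/mol in electronic energy.

What does the card say for our case? Here the class card's estimate of 52.6 kcal/mol for the barrier in electronic energy above the minimum at the reactant end of the path at ωB97M-V/def2-TZVP//B3LYP-D3(BJ)/def2-SVP in the gas phase, made without this reaction, came out 0.2 kcal/mol too high. Keep in mind that this is an estimate, made from neighbours. For the reaction itself the calculation finds a 52.4 kcal/mol barrier in electronic energy above the minimum at the reactant end of the path at ωB97M-V/def2-TZVP//B3LYP-D3(BJ)/def2-SVP in the gas phase. And where does the path end? The product minimum comes with a reaction energy of 34.4 kcal/mol in electronic energy between the minima at the two ends of the path at ωB97M-V/def2-TZVP//B3LYP-D3(BJ)/def2-SVP in the gas phase.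

The lengths come next. How far apart are the atoms of the new bond in the related saddle points? The card has a median C1-N2 length of 1.66 Å at the transition states of the class and a 10th-percentile C1-N2 length of 1.55 Å. For the bond that is given up it has a 90th-percentile C1-O9 length of 2.04 Å. Turn these into estimates for our molecule. On the side of the new bond, the class card's estimate of 1.61 Å for C1-N2 at the transition state, made without this reaction, came out 0.16 Å too short. On the side of the old one, the class card's estimate of 1.71 Å for C1-O9 at the transition state, made without this reaction, came out 0.10 Å too short. The optimised saddle point of this reaction shows 1.77 Å for C1-N2 and 1.81 Å for C1-O9 at the transition state.

One question is left: how far have the two bonds come at that point? To speak of that you need a yardstick: the bond orders are of Wiberg's kind, in the IAO basis, at B3LYP-D3(BJ)/def2-SVP. By that yardstick, C1-O9 and C1-N2 are about equally far along at the transition state. As for the place of the saddle point on the path, the transition state is central.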